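`C[C:4]1([OH:5])CC[CH2:1][CH2:6]1`

With H5-H1 to be made and C1-H1, C4-C6 and O5-H5 to be broken in `C[C:4]1([OH:5])CC[CH2:1][CH2:6]1>>C[C:4](CC[CH:1]=[CH2:6])=[O:5].[H][H]`, what barrier does this step have, and where does it stand in its class? What changes in this step is this: a hydrogen-hydrogen bond forms, a carbon-carbon bond breaks, a carbon-hydrogen bond breaks, a hydrogen-oxygen bond breaks, a carbon-carbon single bond becomes a double bond and a carbon-oxygen single bond becomes a double bond; the class of this step holds steps that start from one molecule, taken from two public data sets and computed anew, that share one pattern of such changes with it. The sorting looks at the changing bonds and at which of them share an atom, at nothing beyond in the molecule; the members hold up to 8 non-hydrogen atoms. The reactant is a tertiary alcohol built on a five-membered carbon ring. C4 bears a methyl group and the hydroxyl oxygen O5, which carries H5. In the ring, C4 is joined to the methylene carbon C6, and C6 is joined to C1, a methylene carbon bearing H1 and one other hydrogen. Two unlabelled methylene groups link C1 back to C4. C4-C6 breaks, and this opens the ring. C1-H1 and O5-H5 break, and H5-H1 forms, which gives a hydrogen molecule as the second product. C1-C6 rises to a double bond, a terminal alkene in which C6 is a methylene end and C1 bears one hydrogen. C4-O5 rises to a double bond, a ketone carbonyl in which C4 bears the methyl group and the chain and O5 bears no hydrogen. At the saddle point the reacting atoms form a ring of six atoms. The geometries come from B3LYP-D3(BJ)/def2-SVP; the barriers, electronic energies in the gas phase, count from the minimum at the reactant end of the path. At B3LYP/def2-SVP this step's barrier is 87.2 kcal/mol, at B3LYP-D3(BJ)/def2-SVP 84.9 kcal/mol: a move by -2.3 kcal/mol. The 42 steps of its class computed alike show -1.5 kcal/mol in the median for that change, eight of ten between -1.9 kcal/mol and -1.1 kcal/mol: this step lies under the lower end of that span. The barrier at B3LYP-D3(BJ)/def2-SVP of a next step computed alike is estimated by its barrier at B3LYP/def2-SVP with the class's median added, give or take 0.4 kcal/mol: the sum lay that near in eight of ten or more of the steps counted. Taken as it is, this step's barrier at B3LYP/def2-SVP misses the one at B3LYP-D3(BJ)/def2-SVP by 2.3 kcal/mol; with the median added it reads 85.7 kcal/mol and misses by 0.8 kcal/mol: outside the allowance. The 42 steps counted include this step. This step's barrier is better taken from ωB97M-V/def2-TZVP, which on the same geometries gives 94.8 kcal/mol.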